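Start with what sits around the reacting atoms. The azide `C[Si](C)(C)C[N:6]=[N+:2]=[N-:8]` carries a trimethylsilylmethyl group on N6, while N8 at the other end of the chain is bare and N2 lies between them. The alkyne `C[C:4]#[C:1]Br` has a methyl group on C4 and a bromine on C1. In the product `C[c:4]1[c:1](Br)[n:8][n:2][n:6]1C[Si](C)(C)C` two new bonds, N6-C4 and N8-C1, close a ring, and the triple bond between the two carbons is gone. The reacting atoms form a ring of five atoms at the transition state.

From the structures alone, the forecaster reasoned that the bromine should make this alkyne a readier partner than a plain dialkyl alkyne. It thought that the methyl group would push the other way only weakly. The forecaster argued that pairing the bare nitrogen with the bromine-bearing carbon should keep this route accessible. It expected the silylmethyl group next to the methyl group to add some cost. For an internal alkyne with no catalyst the forecaster therefore expected a barrier toward the easier end of what such partners would need. The forecaster judged that swapping two pi bonds for two sigma bonds in a stabilised ring should release a great deal of energy.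

Now to the energies, and first the convention: barriers are counted from the separated molecules; unless something else is named they are given in electronic energy, in the gas phase, at ωB97M-V/def2-TZVP//B3LYP-D3(BJ)/def2-SVP. For this saddle point the calculation gives a 20.7 kcal/mol barrier in electronic energy above the separated molecules at ωB97M-V/def2-TZVP//B3LYP-D3(BJ)/def2-SVP in the gas phase. On the height of the climb, the blind forecast of 27.0 kcal/mol for the barrier in electronic energy above the separated molecules at ωB97M-V/def2-TZVP//B3LYP-D3(BJ)/def2-SVP in the gas phase was 6.3 kcal/mol too high. The ring closure comes with a -80.6 kcal/mol reaction energy in electronic energy between the separate, relaxed molecules of the two sides at ωB97M-V/def2-TZVP//B3LYP-D3(BJ)/def2-SVP in the gas phase. The blind forecast of -58.0 kcal/mol for the reaction energy in electronic energy between the separate, relaxed molecules of the two sides at ωB97M-V/def2-TZVP//B3LYP-D3(BJ)/def2-SVP in the gas phase was 22.6 kcal/mol too high.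

The same saddle point can be quoted in several ways: keeping the structures of the saddle point and of the minima on both sides as B3LYP-D3(BJ)/def2-SVP gave them, the barrier in electronic energy above the separated molecules in the gas phase is 15.2 kcal/mol at B3LYP-D3(BJ)/def2-SVP, 19.1 kcal/mol at M06-2X/6-31G(d), 23.8 kcal/mol at M06-2X/def2-TZVP, 22.9 kcal/mol at ωB97X-D/def2-TZVP and 20.7 kcal/mol at ωB97M-V/def2-TZVP. Set against the level of the geometry, going from B3LYP-D3(BJ)/def2-SVP to M06-2X/6-31G(d)//B3LYP-D3(BJ)/def2-SVP, in electronic energy in the gas phase, raises the barrier, counted from the separated molecules, by 3.9 kcal/mol. With the triple-zeta basis, going from B3LYP-D3(BJ)/def2-SVP to M06-2X/def2-TZVP//B3LYP-D3(BJ)/def2-SVP, in electronic energy in the gas phase, raises the barrier, counted from the separated molecules, by 8.6 kcal/mol. Likewise, going from B3LYP-D3(BJ)/def2-SVP to ωB97X-D/def2-TZVP//B3LYP-D3(BJ)/def2-SVP, in electronic energy in the gas phase, raises the barrier, counted from the separated molecules, by 7.7 kcal/mol.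

The medium comes at the end. For acetonitrile, going from the gas phase to the SMD (solvation model based on density) continuum model of acetonitrile at B3LYP-D3(BJ)/def2-SVP, in electronic energy, moves the barrier, counted from the separated molecules, by 0.3 kcal/mol, which counts as about the same. For toluene, going from the gas phase to the SMD (solvation model based on density) continuum model of toluene at B3LYP-D3(BJ)/def2-SVP, in electronic energy, moves the barrier, counted from the separated molecules, by 0.3 kcal/mol, which counts as about the same.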